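What can be read off the drawings? In `C=CC[N+:2](=[CH2:5])[O-:9]`, N2 carries a positive formal charge and bears three groups: O9 with a negative formal charge, the methylene end C5, and an allyl group. The partner is a terminal alkyne, `[CH:8]#[C:3]C` in one member and `[CH:8]#[C:3]Br` in the other. In both, C8 bears hydrogen. C3 bears the methyl group or the bromine.

Where does the change sit? C5-C3 forms and O9-C8 forms, and two new bonds close the five-membered ring of `C=CC[N:2]1[CH2:5][C:3](C)=[CH:8][O:9]1` or `C=CC[N:2]1[CH2:5][C:3](Br)=[CH:8][O:9]1`. The varied group stands directly on C3, an atom that gains a bond to C5.

What might the group do? From the structures the forecaster expected the barrier to depend on how well the alkyne accepts electron density from the nitrone carbon at C3, probably mistaking C5 for the main donor end, which in a nitrone is the oxygen. Bromine on C3 should pull the empty orbitals of the alkyne down. A methyl group on C3 should raise the frontier orbitals and weaken the main orbital interaction. The forecaster concluded that the bromo member should have the lower barrier. The forecaster reasoned that a group on the alkyne would have its effect attenuated in a concerted step. The forecaster guessed a definite figure for the gap.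

Barriers are counted from the separated molecules; unless something else is named they are given in electronic energy, in the gas phase, at ωB97M-V/def2-TZVP//B3LYP-D3(BJ)/def2-SVP. Direction comes up for judgement here: the blind forecast that the bromo member would have the lower barrier holds: the barrier in electronic energy above the separated molecules at ωB97M-V/def2-TZVP//B3LYP-D3(BJ)/def2-SVP in the gas phase for the bromo member, 12.2 kcal/mol, is lower than that for the methyl member, 15.1 kcal/mol. The blind forecast of 1.5 kcal/mol for the gap by which the bromo member would lie below the other, both barriers taken in electronic energy above the separated molecules at ωB97M-V/def2-TZVP//B3LYP-D3(BJ)/def2-SVP in the gas phase, came out 1.4 kcal/mol too small, which counts as a hit.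

From the methyl member to the bromo member, the barrier in electronic energy above the separated molecules at ωB97M-V/def2-TZVP//B3LYP-D3(BJ)/def2-SVP in the gas phase of the bromo member lies 2.9 kcal/mol below that of the methyl member.

What do the two saddle points look like? In each, the reacting atoms form a ring of five atoms. The group stands on C3. The next bond to ask about is C5-C3, and with it O9-C8. The methyl member shows lengths of 2.19 Å for C5-C3 and 2.13 Å for O9-C8 at the transition state of the methyl member. The bromo member shows lengths of 2.20 Å for C5-C3 and 2.17 Å for O9-C8 at the transition state of the bromo member.

Bond orders are Wiberg bond orders in the IAO basis, at B3LYP-D3(BJ)/def2-SVP. On these measures, the two members are about the same in the C5-C3 distance, the share of its change in bond order that C5-C3 has made and the share of its change in bond order that O9-C8 has made, all at the transition state.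

What about the far end of the alkyne, where C8 bears only hydrogen? There, O9-C8 at the transition state of the bromo member, 2.17 Å, is longer than that bond at the transition state of the methyl member, 2.13 Å. As for the place on the path, the transition state is early in both members.

Where does the step end? The reaction energy in electronic energy between the separate, relaxed molecules of the two sides at ωB97M-V/def2-TZVP//B3LYP-D3(BJ)/def2-SVP in the gas phase for the methyl member, -48.8 kcal/mol, is higher than that for the bromo member, -55.5 kcal/mol.

How far does the effect hang on the level? The barrier in electronic energy above the separated molecules at B3LYP-D3(BJ)/def2-SVP in the gas phase for the methyl member, 10.3 kcal/mol, is higher than that for the bromo member, 7.2 kcal/mol.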